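Let us read the groups off the two partners before anything else. One partner is `C[N-:7][N+:1]#[C:4]C1CCC1`: a methyl group sits on N7, which bears the formal negative charge; N1, with the formal positive charge, stands next to it and carries no group of its own; and C4, triply bonded to N1, bears a cyclobutyl ring. The other partner is `C/[CH:2]=[N:3]/C`: C2 carries a methyl group and one hydrogen, and N3, doubly bonded to C2, carries a methyl group. Written out in full, the change on the board is `C[N-:7][N+:1]#[C:4]C1CCC1.C/[CH:2]=[N:3]/C>>C[N:7]1[N:1]=[C:4](C2CCC2)[N:3](C)[C@@H:2]1C`. As drawn, from left to right, this step is a 1,3-dipolar cycloaddition of a nitrile imine to an imine.

Now the connections. Two bonds form, C4-N3 and N7-C2. In the drawn product C4 bears the cyclobutyl ring and is joined to N1 and N3, N3 keeps its methyl group, and C2 keeps its methyl group and its hydrogen. N3-C2 drops to a single bond, and C4-N1 is drawn double there. The formal charges on N7 and N1 are gone in the product. The product has a new ring of five atoms beside the cyclobutyl ring of four.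

That much the drawing gives us; the path itself has to come from the calculation. We need two conventions on the board. Here the level is B3LYP-D3(BJ)/def2-SVP in the gas phase, energies are told in electronic energy and a barrier is measured from the complex of the two partners, save where something else is named. Also, charges are IAO charges and bond orders are Wiberg bond orders in the IAO basis.

Let us keep our eyes on the pairs C4 and N3, N7 and C2. At 1% of the stretch of the path in which the bonds change, the electronic energy at B3LYP-D3(BJ)/def2-SVP in the gas phase is 5.7 kcal/mol above the complex of the two partners, with C4-N3 at 2.52 Å (bond order 0.07), N7-C2 at 2.66 Å (0.06).

Where does the transition state lie? 19% of the stretch of the path in which the bonds change lies before the transition state.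

How far have the forming bonds C4-N3 and N7-C2 come at that saddle point? The two forming bonds have made 20% of their change in bond order at the transition state, on average: by that measure (under 40% early, over 60% late) it is early; where it lies on the way, in per cent of the stretch, is another measure.

How high is that saddle point? The climb to it comes out as a barrier of 8.7 kcal/mol in electronic energy above the complex of the two partners at B3LYP-D3(BJ)/def2-SVP in the gas phase. Beside it stands a barrier of 9.7 kcal/mol in electronic energy above the complex of the two partners at ωB97M-V/def2-TZVP//B3LYP-D3(BJ)/def2-SVP in the gas phase.

Do C4-N3 and N7-C2 change together, or one after the other? Along the path C4-N3 changes before N7-C2. Each bond has its own mark on the way: C4-N3 has made half of its change by 30% of the stretch of the path in which the bonds change, and N7-C2 has made half of its change by 53% of that stretch. The path runs in two stages through a single transition state, with no minimum between them.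

Now we go back to C4-N3 and N7-C2. At 99% of the stretch of the path in which the bonds change, the electronic energy at B3LYP-D3(BJ)/def2-SVP in the gas phase is 43.3 kcal/mol below the complex of the two partners, with C4-N3 at 1.43 Å (bond order 1.03), N7-C2 at 1.48 Å (0.95). From the point at 99% of that stretch the energy has 10.1 kcal/mol yet to fall to the minimum at the product end of the path. The calculation gives a reaction energy of -53.4 kcal/mol in electronic energy between the minima at the two ends of the path at B3LYP-D3(BJ)/def2-SVP in the gas phase.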